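Which groups sit on the reacting atoms in `O=[C:1](c1c(c2c(c(C)n1)C(N(Cc1ccccc1)C2=O)=O)N)[O-:9].C[CH2:4][Br:7]>>C1(c2c(c(c([C:1](=O)[O:9][CH2:4]C)nc2C)N)C(=O)N1Cc1ccccc1)=O.[Br-:7]`? O9 is a carboxylate oxygen bonded to C1, and it bears the negative charge as drawn. C1 stands on a pyridine ring, and the neighbouring ring carbon carries an amino group. C4 is the methylene carbon of the bromoethane, and it bears a methyl group and Br7. What has to change? The new bond O9-C4 forms, and C4-Br7 breaks. In kind, the step is a displacement of halide from an alkyl halide by a carboxylate.

What should such structures do? The forecaster reasoned that this carboxylate would be a weak oxygen nucleophile. It reasoned that the electron-poor ring and its two carbonyl groups would draw charge away from the oxygens. The forecaster thought that the amino group would hold charge in place. The forecaster assumed that a large anion would spread its charge and attack less readily. The methyl group on C4 should raise the barrier as well. The forecaster concluded that these features together would make the climb harder. At the transition state, the forecaster expected C4-Br7 to be stretched. The forecaster reasoned that a stabilised oxygen anion would need to come close to C4 before bromide left.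

How far apart are the atoms at the transition state? The transition state has O9-C4 at 2.03 Å and C4-Br7 at 2.49 Å in the transition state. The guess of 2.02 Å for O9-C4 lay 0.01 Å too short. On the breaking bond, the guess of 2.38 Å for C4-Br7 ended up 0.11 Å too short. For scale, the calculation returns C4-Br7 measuring 1.98 Å at the start of the path and an O9-C4 distance of 1.47 Å at the end of the path.

A distance leaves one question open: how much bonding is present? In what follows, GFN2-xTB gave both the charges and the Wiberg bond orders. The saddle point has O9-C4 with a bond order of 0.31 at the saddle, C4-Br7 with a bond order of 0.51 and C1-O9 with a bond order of 1.45. Which partner supplies the charge? The substrate has given up charge at the transition state, and the bromoethane has taken up charge at the transition state.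

One number remains: how high does the barrier lie? Gas-phase electronic energy is meant, measured from the complex of the two partners, except where stated. The source of both energies and geometries is OrbMol v2, which is a neural network potential. The computation yields a barrier of 17.0 kcal/mol. The blind guess of 21.0 kcal/mol for the barrier was 4.0 kcal/mol too high. The barrier rests on one initial conformer. The potential approximates ωB97M-V with def2-TZVPD.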